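What sits on the reacting atoms? The reaction as drawn is `CO[c:3]1[cH:5][cH:8]o[cH:6]1.Fc1cc(F)cc(C[CH:7]=[O:2])c1>>CO[C:3]1=[CH:5][C@@H:8]2O[C@H:6]1[C@H:7](Cc1cc(F)cc(F)c1)[O:2]2`. In the furan ring, C3 carries the methoxy group and has C5 and C6 as neighbours. C6 and C8 are the two ring carbons bonded to the ring oxygen, and each carries a hydrogen. In the aldehyde, C7 is the carbonyl carbon, double-bonded to O2, and it carries a hydrogen and a methylene group bearing a difluorophenyl ring. As drawn, from left to right, this step is a hetero-Diels-Alder reaction of a diene with a heterodienophile.

Which bonds change? C6-C7 forms and C8-O2 forms. C7-O2, C3-C6 and C5-C8 drop to single bonds, and C3-C5 rises to a double bond. In the product the ring oxygen still bridges C6 and C8, and a new bridge of C7 and O2 joins the same two carbons.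

What might one foresee from these structures? The forecaster reasoned that donation from the methoxy group would make C6 nucleophilic and that pairing it with the carbonyl carbon C7 would lower the barrier. Even so, the forecaster expected a plain aldehyde to be a weak dienophile and a furan to be a reluctant diene. The forecaster reasoned that the furan would sacrifice its ring stabilisation and the carbonyl its pi bond, and that two new sigma bonds would leave the reaction downhill.

How high is the climb? Unless something else is named, an energy here is an electronic energy at ωB97M-V/def2-TZVP on geometries from B3LYP-D3(BJ)/def2-SVP in the gas phase and a barrier is counted from the separated molecules. The saddle point is endo, and the reacting atoms form a ring of six atoms. The calculation finds a barrier of 15.9 kcal/mol at ωB97M-V/def2-TZVP//B3LYP-D3(BJ)/def2-SVP in the gas phase, in electronic energy, above the separated molecules for it. The blind forecast of 28.0 kcal/mol for the barrier in electronic energy above the separated molecules at ωB97M-V/def2-TZVP//B3LYP-D3(BJ)/def2-SVP in the gas phase was 12.1 kcal/mol too high.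

What do other levels make of the same saddle point? One set of structures, the saddle point and the minima on both sides as optimised at B3LYP-D3(BJ)/def2-SVP, gives a barrier in electronic energy above the separated molecules in the gas phase of 12.7 kcal/mol at B3LYP-D3(BJ)/def2-SVP, 9.3 kcal/mol at PBE0-D3(BJ)/def2-SVP, 18.0 kcal/mol at ωB97X-D/def2-TZVP and 15.9 kcal/mol at ωB97M-V/def2-TZVP. Each can be held against the level that made the geometries. On one side, with B3LYP-D3(BJ)/def2-SVP as the reference, PBE0-D3(BJ)/def2-SVP//B3LYP-D3(BJ)/def2-SVP gives a barrier, counted from the separated molecules, that is 3.4 kcal/mol lower, in electronic energy in the gas phase. On the other side, with B3LYP-D3(BJ)/def2-SVP as the reference, ωB97X-D/def2-TZVP//B3LYP-D3(BJ)/def2-SVP gives a barrier, counted from the separated molecules, that is 5.3 kcal/mol higher, in electronic energy in the gas phase.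

Where does the step lead? The path ends with a reaction energy of -1.0 kcal/mol at ωB97M-V/def2-TZVP//B3LYP-D3(BJ)/def2-SVP in the gas phase, in electronic energy, between the minima at the two ends of the path. The same path carries a reaction energy of 5.3 kcal/mol at B3LYP-D3(BJ)/def2-SVP in the gas phase, in electronic energy, between the minima at the two ends of the path. The step has a reaction energy of -6.4 kcal/mol at ωB97M-V/def2-TZVP//B3LYP-D3(BJ)/def2-SVP in the gas phase, in electronic energy, between the separate, relaxed molecules of the two sides. The blind forecast of -7.0 kcal/mol for the reaction energy in electronic energy between the separate, relaxed molecules of the two sides at ωB97M-V/def2-TZVP//B3LYP-D3(BJ)/def2-SVP in the gas phase was 0.6 kcal/mol too low, which counts as a hit.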